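Start with the drawing alone, and ask what it can vouch for. The step as drawn is `[N-:9]=[N+:2]=[O:6].COc1ccccc1C[C:5]#[CH:7]>>COc1ccccc1C[c:5]1[o:6][n:2][n:9][cH:7]1`. C7 is the terminal alkyne carbon and carries one hydrogen. Its neighbour C5 carries a methylene group. That methylene is bonded to a benzene ring with a methoxy group on the adjacent ring carbon. On the other side, O6 and N9 are the two ends of `[N-:9]=[N+:2]=[O:6]`, with N2 between them; these three atoms carry no substituents, N2 bears a formal positive charge and N9 a formal negative one.

Which bonds must form? Two: O6-C5 forms and N9-C7 forms. The product `COc1ccccc1C[c:5]1[cH:7][n:9][n:2][o:6]1` has a ring of five atoms, C5, O6, N2, N9 and C7, with the methylene group on C5. The step drawn here, read from left to right, is a 1,3-dipolar cycloaddition of nitrous oxide to an alkyne.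

Where do the structures for any energy come from? The saddle point and the minima on both sides were optimised at B3LYP-D3(BJ)/def2-SVP, and every other level here is a single point on those geometries. At the saddle point the reacting atoms form a ring of five atoms. Two questions are open. How high is the barrier, and how far does that number differ from level to level? And what does the reaction energy come to at each level?

The level is B3LYP-D3(BJ)/def2-SVP in the gas phase, the energies are given in electronic energy and a barrier is counted from the separated molecules, unless something else is named. What, then, is the height of the pass? The calculation finds a 21.7 kcal/mol barrier above the separated molecules, in electronic energy at B3LYP-D3(BJ)/def2-SVP in the gas phase. And the balance between the two ends of the step? It stands at a -48.4 kcal/mol reaction energy between the separate, relaxed molecules of the two sides, in electronic energy at B3LYP-D3(BJ)/def2-SVP in the gas phase.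

Is that barrier the same number at another level? Take PBE0-D3(BJ)/def2-SVP. The figure there is a 22.1 kcal/mol barrier above the separated molecules, in electronic energy at PBE0-D3(BJ)/def2-SVP//B3LYP-D3(BJ)/def2-SVP in the gas phase. Beside it stands a -54.3 kcal/mol reaction energy between the separate, relaxed molecules of the two sides, in electronic energy at PBE0-D3(BJ)/def2-SVP//B3LYP-D3(BJ)/def2-SVP in the gas phase. How far apart are the two barriers? With B3LYP-D3(BJ)/def2-SVP as the reference, PBE0-D3(BJ)/def2-SVP//B3LYP-D3(BJ)/def2-SVP moves the barrier, counted from the separated molecules, by no more than 0.4 kcal/mol, in electronic energy in the gas phase: the two values count as about the same.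

What happens when the basis set changes, as in PBE0-D3(BJ)/def2-TZVP? This calculation brings a 24.4 kcal/mol barrier above the separated molecules, in electronic energy at PBE0-D3(BJ)/def2-TZVP//B3LYP-D3(BJ)/def2-SVP in the gas phase. For the two ends of the step, the answer is a -50.7 kcal/mol reaction energy between the separate, relaxed molecules of the two sides, in electronic energy at PBE0-D3(BJ)/def2-TZVP//B3LYP-D3(BJ)/def2-SVP in the gas phase. A careful reader still wants the distance from the starting value. With B3LYP-D3(BJ)/def2-SVP as the reference, PBE0-D3(BJ)/def2-TZVP//B3LYP-D3(BJ)/def2-SVP gives a barrier, counted from the separated molecules, that is 2.7 kcal/mol higher, in electronic energy in the gas phase.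

Two levels with another basis set remain. What does M06-2X/6-311+G(d,p) report? Its answer for the pass is a 27.5 kcal/mol barrier above the separated molecules, in electronic energy at M06-2X/6-311+G(d,p)//B3LYP-D3(BJ)/def2-SVP in the gas phase. For the ends of the step there is a -48.2 kcal/mol reaction energy between the separate, relaxed molecules of the two sides, in electronic energy at M06-2X/6-311+G(d,p)//B3LYP-D3(BJ)/def2-SVP in the gas phase. Once again, how large is the gap? With B3LYP-D3(BJ)/def2-SVP as the reference, M06-2X/6-311+G(d,p)//B3LYP-D3(BJ)/def2-SVP gives a barrier, counted from the separated molecules, that is 5.8 kcal/mol higher, in electronic energy in the gas phase.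

One check remains. Here the pass stands at a 27.2 kcal/mol barrier above the separated molecules, in electronic energy at ωB97X-D/6-311+G(d,p)//B3LYP-D3(BJ)/def2-SVP in the gas phase. The ends of the step are separated by a -48.2 kcal/mol reaction energy between the separate, relaxed molecules of the two sides, in electronic energy at ωB97X-D/6-311+G(d,p)//B3LYP-D3(BJ)/def2-SVP in the gas phase. And the final gap? With B3LYP-D3(BJ)/def2-SVP as the reference, ωB97X-D/6-311+G(d,p)//B3LYP-D3(BJ)/def2-SVP gives a barrier, counted from the separated molecules, that is 5.5 kcal/mol higher, in electronic energy in the gas phase.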